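Look first at what sits on the reacting atoms of `C[Si](C)(C)/[CH:2]=[CH:7]/[CH2:3][O:8][CH:1]=[CH2:9]`. C2 carries a trimethylsilyl group and is double-bonded to C7. C3 is a methylene group between C7 and O8. On the other side of O8 you find an unsubstituted vinyl group, C1 and C9. Which bonds must change to reach `C[Si](C)(C)[C@@H:2]([CH2:9][CH:1]=[O:8])[CH:7]=[CH2:3]`? C9-C2 forms and O8-C3 breaks. C1-O8 rises to a double bond and C3-C7 rises to a double bond, while C9-C1 drops to a single bond and C7-C2 drops to a single bond. The six reacting atoms close a ring at the transition state, and the shape treated here is the boat.

What would you expect from the structures alone? The forecaster reasoned that a boat should cost more than a chair. It thought that silicon on C2 would make the alkene more willing to bond and so bring the barrier down somewhat. It expected the size of the silyl group to give back part of that gain in the boat. For the reaction energy, the forecaster argued that trading a carbon-oxygen single bond and a carbon-carbon pi bond for a carbonyl pi bond and a carbon-carbon single bond should release energy. It expected a typical gain, since the aldehyde would be unconjugated.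

Now you need an energy, and with it a convention: barriers are counted from the reactant at its lowest located minimum; unless something else is named they are given in electronic energy, in the gas phase, at ωB97M-V/def2-TZVP//B3LYP-D3(BJ)/def2-SVP. The calculation gives a barrier of 37.1 kcal/mol in electronic energy above the reactant at its lowest located minimum at ωB97M-V/def2-TZVP//B3LYP-D3(BJ)/def2-SVP in the gas phase. On the height of the saddle point, the blind forecast of 34.0 kcal/mol for the barrier in electronic energy above the reactant at its lowest located minimum at ωB97M-V/def2-TZVP//B3LYP-D3(BJ)/def2-SVP in the gas phase came out 3.1 kcal/mol too low. On the balance of the two sides, the blind forecast of -18.0 kcal/mol for the reaction energy in electronic energy between the separate, relaxed molecules of the two sides at ωB97M-V/def2-TZVP//B3LYP-D3(BJ)/def2-SVP in the gas phase came out 1.6 kcal/mol too low, which counts as a hit.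

Is that the only number you may call the barrier? Walk through the kinds of energy. According to the calculation, going from electronic energy to electronic energy with zero-point energy lowers the barrier by 1.7 kcal/mol. One step on, going from electronic energy to enthalpy lowers the barrier by 2.0 kcal/mol. With the thermal and entropy terms included, the calculation gives a barrier of 36.6 kcal/mol in free energy (harmonic, 1 atm) above the reactant at its lowest located minimum at ωB97M-V/def2-TZVP//B3LYP-D3(BJ)/def2-SVP in the gas phase. What about the soft vibrations? Here going from electronic energy to free energy (low modes after Grimme, 1 atm) moves the barrier by 1.0 kcal/mol, which counts as about the same. The standard state of a free energy for dissolved species is a fixed reference concentration of one mole per litre in place of a reference pressure. With that reference the calculation gives a barrier of 36.6 kcal/mol in free energy (harmonic, 1 M) above the reactant at its lowest located minimum at ωB97M-V/def2-TZVP//B3LYP-D3(BJ)/def2-SVP in the gas phase.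

And from where do you count? Starting at the other available point, the calculation gives a barrier of 37.1 kcal/mol in electronic energy above the minimum at the reactant end of the path at ωB97M-V/def2-TZVP//B3LYP-D3(BJ)/def2-SVP in the gas phase.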